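`C/[C:2]([CH:9]=O)=[C:6](\N)[CH:5]=O>>C[C:2]#[C:6]N.O=[CH:5][CH:9]=O` Of the two alkene carbons, is it the one bearing the methyl group that is most positive at the transition state of the three places? The reactant `C/[C:2]([CH:9]=O)=[C:6](\N)[CH:5]=O` is a tetrasubstituted alkene with a methyl and a formyl group on one alkene carbon and an amino and a formyl group on the other. The products are the aminoalkyne `C[C:2]#[C:6]N` and the dialdehyde `O=[CH:5][CH:9]=O`. C5-C9 forms, C6-C5 breaks and C2-C9 breaks. The two formyl carbons and the two alkene carbons are the four atoms of the ring at the transition state. For the dialdehyde and the alkyne, the product end of the path is one complex in which the product molecules lie side by side.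

Atom by atom, the IAO charge, at B3LYP-D3(BJ)/def2-SVP, in e at the reactant end of the path, then at the transition state, then at the product end: C5 0.23, 0.16, 0.22; C6 0.11, 0.11, 0.04; C2 -0.12, 0.01, -0.11; C9 0.23, 0.15, 0.22. C2 is the alkene carbon that holds the methyl group and the formyl carbon C9, and at the transition state C2 is more positive than at the reactant end of the path, by 0.13 e, and than at the product end, by 0.12 e. Summed without regard to sign, the charge on the labelled atoms is smaller at the transition state than at either end of the path.

Once more in the order reactant end of the path, transition state, product end, the bonds that change have these Wiberg orders (IAO basis, at B3LYP-D3(BJ)/def2-SVP): C5-C9 0.00, 0.63, 0.96; C6-C5 1.00, 0.19, 0.02; C2-C9 1.12, 0.85, 0.03; C6-C2 1.50, 1.86, 2.59. C6-C5 joins the amino-bearing alkene carbon to its formyl group, C2-C9 joins the methyl-bearing alkene carbon to the other formyl group, and at the transition state C6-C5, which breaks, has gone through 82% of its change in bond order, the most among the bonds that form or break, and C2-C9, which breaks, through 25%, the least. For the departure of both formyl groups from the alkene carbons the calculation gives a 93.9 kcal/mol barrier in electronic energy above the minimum at the reactant end of the path at ωB97M-V/def2-TZVP//B3LYP-D3(BJ)/def2-SVP in the gas phase.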